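Bonds to make and break, read off the labels in `CC[C:1]1=[C:5](C(=O)OC)[C@:2]2(C)[N:3]=[N:9][C@H:6]1[N:4]=[N:8]2>>CC[c:1]1[cH:6][n:9][n:3][c:2](C)[c:5]1C(=O)OC.[N:4]#[N:8]`: C2-N8 and N4-C6 break, and no bond forms between atoms that start apart.

As drawn, from left to right, this step is a retro-Diels-Alder loss of dinitrogen from the bicyclic adduct of an azine and an alkyne.

Notes on the left side first. It is one molecule, a bicycle with bridgehead carbons C2 and C6 joined by three two-atom bridges, each with a double bond in it: C5 and C1, N3 and N9, N8 and N4. N8 hangs on C2 and N4 on C6, so the pair that departs is attached to opposite bridgeheads. C2 carries a methyl group and C6 a hydrogen. Next to them on the carbon bridge, C5 bears the methyl ester and C1 the ethyl group. Both bridgeheads are drawn as stereocentres, and nothing on the left carries a formal charge.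

The right side is two molecules. One is dinitrogen, `[N:4]#[N:8]`, built from N4 and N8: N8-N4 rises to a triple bond. The other is `CC[c:1]1[cH:6][n:9][n:3][c:2](C)[c:5]1C(=O)OC`, a pyridazine, with a six-membered ring and no stereocentre. Its ring atoms are the two former bridgeheads plus the atoms of the other two bridges. C2-N3, C2-C5, C6-N9 and C6-C1, each drawn single on the left, gain double-bond character. N9-N3, drawn double on the left, is now the ring bond between the two adjacent nitrogens.

Everything here is at B3LYP-D3(BJ)/def2-SVP in the gas phase, the geometries and harmonic frequencies too; each reaction energy is the difference between the separate, relaxed molecules of the two sides: what the product side has, less what the reactant side has; the class is one in which one molecule becomes two; each species counts as an ideal gas at 1 atm, 298.15 K.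

The correction of this step is -13.6 kcal/mol: its reaction energy is -55.9 kcal/mol in electronic energy and -69.5 kcal/mol in free energy.

One molecule ends as two, so vibration has turned into free motion: the entropy term alone comes to -12.5 kcal/mol; the rest of the correction, -1.1 kcal/mol, is zero-point energy and thermal enthalpy.

Whatever the class, over 8,144 computed steps in which one molecule becomes two, the largest with 24 non-hydrogen atoms, the median correction is -15.1 kcal/mol, four in five from -17.1 kcal/mol to -13.3 kcal/mol; for a step whose class is not counted, that gives: electronic reaction energy less 15.1 kcal/mol, margin 2.0 kcal/mol. That margin comes from the steps counted, most of which lose a small molecule, and does not hold for every class: many steps that split a molecule take off about 18 kcal/mol.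

For the 44 steps counted in this class alone the correction has a median of -13.4 kcal/mol and spans -14.2 kcal/mol to -13.1 kcal/mol in four cases of five; this step's own correction lies inside that range.

On a further step of the class the estimate of the reaction energy in free energy is its electronic reaction energy less 13.4 kcal/mol, give or take 0.8 kcal/mol (how far that range reaches from its median); both margins are on the correction between the two kinds of energy, neither on the level's own error.

This step by the coarser rule: -71.0 kcal/mol, against -69.5 kcal/mol from the calculation, a gap of 1.5 kcal/mol, inside that rule's margin of 2.0 kcal/mol.

Worked with the class's median, -55.9 kcal/mol less 13.4 kcal/mol comes to -69.3 kcal/mol, 0.2 kcal/mol from the computed -69.5 kcal/mol, inside the class's margin of 0.8 kcal/mol; of the two the class's rule lands nearer.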